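Two bonds concern us in `C[C:8](=[CH2:7])[O:2][CH2:6]/[CH:5]=[CH:1]/Oc1ccccc1>>C[C:8]([CH2:7][C@H:1](Oc1ccccc1)[CH:5]=[CH2:6])=[O:2]`: C7-C1 has to form and O2-C6 has to break. The step drawn here, read from left to right, is a Claisen-type [3,3]-sigmatropic rearrangement of an allyl vinyl or allyl aryl ether, sulfide or amine. Let us read along the chain on the board: O2 holds both C8 and C6, C5 stands between C6 and C1, C8 carries a methyl group, and C1 carries the phenoxy group. Four further bonds change as drawn. C8-O2 rises to a double bond and C6-C5 rises to a double bond, while C7-C8 drops to a single bond and C5-C1 drops to a single bond. In the product `[CH2:6]=[CH:5][C@H:1]([CH2:7][C:8](C)=[O:2])Oc1ccccc1`, C1 is bonded to C7, C5, the phenoxy oxygen and a hydrogen, and it is drawn as a stereocentre.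

In the calculation, the saddle point has the six reacting atoms C7, C8, O2, C6, C5 and C1 in a ring, in the chair shape. The saddle point and the minima on both sides are optimised at B3LYP-D3(BJ)/def2-SVP, and every other level we meet today is a single point on those structures. What does it cost to reach that ring, and what does the whole step give back? How far do those two numbers differ from level to level?

Here the level is B3LYP-D3(BJ)/def2-SVP in the gas phase, energies are told in electronic energy and a barrier is measured from the reactant at its lowest located minimum, save where something else is named. The calculation puts the step at a barrier of 25.8 kcal/mol at B3LYP-D3(BJ)/def2-SVP in the gas phase, in electronic energy, above the reactant at its lowest located minimum. For the step as a whole we have a -17.9 kcal/mol reaction energy at B3LYP-D3(BJ)/def2-SVP in the gas phase, in electronic energy, between the reactant and the product, each at its lowest located minimum.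

Now we keep the functional and change the basis set. Here we arrive at a barrier of 24.1 kcal/mol at B3LYP-D3(BJ)/def2-TZVP//B3LYP-D3(BJ)/def2-SVP in the gas phase, in electronic energy, above the reactant at its lowest located minimum. From B3LYP-D3(BJ)/def2-SVP to B3LYP-D3(BJ)/def2-TZVP//B3LYP-D3(BJ)/def2-SVP the barrier, counted from the reactant at its lowest located minimum, falls by 1.7 kcal/mol; both barriers are in electronic energy in the gas phase. Beside that barrier stands a -17.8 kcal/mol reaction energy at B3LYP-D3(BJ)/def2-TZVP//B3LYP-D3(BJ)/def2-SVP in the gas phase, in electronic energy, between the reactant and the product, each at its lowest located minimum.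

What does a second functional give on the original basis set? We write down a barrier of 29.1 kcal/mol at PBE0-D3(BJ)/def2-SVP//B3LYP-D3(BJ)/def2-SVP in the gas phase, in electronic energy, above the reactant at its lowest located minimum. From B3LYP-D3(BJ)/def2-SVP to PBE0-D3(BJ)/def2-SVP//B3LYP-D3(BJ)/def2-SVP the barrier, counted from the reactant at its lowest located minimum, rises by 3.3 kcal/mol; both barriers are in electronic energy in the gas phase. Alongside it comes a -18.4 kcal/mol reaction energy at PBE0-D3(BJ)/def2-SVP//B3LYP-D3(BJ)/def2-SVP in the gas phase, in electronic energy, between the reactant and the product, each at its lowest located minimum.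

And the third functional, which comes to us with two basis sets? The first of the pair brings a barrier of 30.2 kcal/mol at ωB97X-D/6-311+G(d,p)//B3LYP-D3(BJ)/def2-SVP in the gas phase, in electronic energy, above the reactant at its lowest located minimum. From B3LYP-D3(BJ)/def2-SVP to ωB97X-D/6-311+G(d,p)//B3LYP-D3(BJ)/def2-SVP the barrier, counted from the reactant at its lowest located minimum, rises by 4.4 kcal/mol; both barriers are in electronic energy in the gas phase. With it stands a -21.1 kcal/mol reaction energy at ωB97X-D/6-311+G(d,p)//B3LYP-D3(BJ)/def2-SVP in the gas phase, in electronic energy, between the reactant and the product, each at its lowest located minimum. The second of the pair brings a barrier of 31.2 kcal/mol at ωB97X-D/def2-TZVP//B3LYP-D3(BJ)/def2-SVP in the gas phase, in electronic energy, above the reactant at its lowest located minimum, and with that barrier stands a -19.2 kcal/mol reaction energy at ωB97X-D/def2-TZVP//B3LYP-D3(BJ)/def2-SVP in the gas phase, in electronic energy, between the reactant and the product, each at its lowest located minimum. From B3LYP-D3(BJ)/def2-SVP to ωB97X-D/def2-TZVP//B3LYP-D3(BJ)/def2-SVP the barrier, counted from the reactant at its lowest located minimum, rises by 5.4 kcal/mol; both barriers are in electronic energy in the gas phase.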